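In the reaction `O=[C:2]1[C@H:6]2[CH:9]=[C:3](C(F)(F)F)[C@@H:5]([O:4]1)[CH:7]=[C:8]2c1ccccn1>>O=[C:2]=[O:4].FC(F)(F)[c:3]1[cH:9][cH:6][c:8](-c2ccccn2)[cH:7][cH:5]1`, a trifluoromethyl group stands on C3 and a pyridine ring, joined through its carbon next to the nitrogen, stands on C8; C3 is bonded to the bridgehead carbon C5, and C8 to the bridgehead carbon C6. The step drawn here, read from left to right, is a retro-Diels-Alder loss of carbon dioxide from the bicyclic adduct of a 2-pyrone and an alkyne. Three two-atom bridges link C5 and C6, each of which bears one hydrogen, and each pair of bridges closes a six-membered ring. One bridge is the lactone unit: C2 is bonded to C6, O4 is bonded to C5, and C2 also holds the carbonyl oxygen. The second bridge is the double bond C9-C3, with C9 bonded to C6 and bearing a hydrogen. The third is the double bond C8-C7, with C7 bonded to C5 and bearing a hydrogen. Two bonds break, C6-C2 and C5-O4, and the lactone bridge leaves as carbon dioxide, in which O4-C2 rises to a double bond. C6-C9, C6-C8, C3-C5 and C5-C7 gain double-bond character, and C9-C3 and C8-C7 become bonds of a new benzene ring made up of C3, C9, C6, C8, C7 and C5. In that ring C5 and C6 each bear a hydrogen as their one substituent, and C3 and C8 stand para to each other. The geometries come from B3LYP-D3(BJ)/def2-SVP; the barriers, electronic energies in the gas phase, count from the reactant at its lowest located minimum. This step's barrier reads 15.5 kcal/mol at B3LYP-D3(BJ)/def2-SVP and 13.6 kcal/mol at B3LYP-D3(BJ)/def2-TZVP, a move by -1.9 kcal/mol. The class's own record, 357 steps computed alike: a median move of -1.6 kcal/mol, eight of ten from -2.0 kcal/mol to -1.3 kcal/mol: this step lies inside that span. Take the barrier at B3LYP-D3(BJ)/def2-SVP of a next step computed alike and add the median of its class; the barrier at B3LYP-D3(BJ)/def2-TZVP should lie within 0.4 kcal/mol of that: the sum lay that near in eight of ten or more of the steps counted. With nothing added this step's barriers at B3LYP-D3(BJ)/def2-SVP and at B3LYP-D3(BJ)/def2-TZVP lie 1.9 kcal/mol apart; with the median added the sum reads 13.9 kcal/mol and misses by 0.3 kcal/mol: within the allowance. The 357 steps counted include this step.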